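Looking at the two structures on the board, the forecaster thought at once of a dipole adding across a double bond. Let us name the players before we follow that thought: partner A is `CC[C:5](C)=[N+:2]=[N-:6]`, which bears N2, C5 and N6, and partner B is `[CH:1]1=[CH:7]C1`, which bears C1 and C7. As drawn, C5 carries an ethyl and a methyl group, and the product has a five-membered ring joined to the three-membered one. C5-C7 forms and N6-C1 forms, and that is what has to be timed and priced.

The forecaster reasoned that the two alkyl groups push electron density onto C5. It thought that C5 would therefore be the more nucleophilic end of the dipole, and it expected the carbon-carbon contact to be the shorter of the two forming contacts at the saddle point. The forecaster argued that the same alkyl groups would keep C5 from coming too close to the ring, and it expected them to add something to the barrier. The forecaster judged the small ring to be a very activated partner, with orbitals that should lie close in energy to those of the dipole. It expected a strongly exothermic reaction with a low barrier. From that the forecaster inferred that the saddle point would come early, with both forming contacts still long.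

Now we turn to the optimised saddle point, and we start with geometry. For the carbon-carbon contact the calculation finds C5-C7 at 2.32 Å at the transition state, against C5-C7 at 1.53 Å at the product end of the path. The blind forecast of 2.25 Å for C5-C7 at the transition state is 0.07 Å shorter than the calculated value and counts as a hit. The nitrogen end of partner A comes next, and here the optimised structure has N6-C1 at 2.43 Å, against N6-C1 at 1.46 Å at the product end of the path. On this second distance, the blind forecast of 2.45 Å for N6-C1 at the transition state is 0.02 Å longer than the calculated value and counts as a hit.

How far have the bonds come at that point? We need a convention here: charges are IAO charges and bond orders are Wiberg bond orders in the IAO basis, at B3LYP-D3(BJ)/def2-SVP. In those terms, C5-C7 stands at 25% of its change in bond order at the transition state, and N6-C1 stands at 20% of its change in bond order. We can also write on the board that on average the two forming bonds stand at 23% of their change in bond order. As for where the saddle point lies along the path, the blind forecast that the transition state would be early holds: the saddle point is early.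

What does it cost to get there? A word on the energies: what follows is electronic energy at ωB97M-V/def2-TZVP on geometries from B3LYP-D3(BJ)/def2-SVP in the gas phase wherever nothing else is named, with each barrier counted from the separated molecules. We can split the climb into its parts at the level of the geometry, where the 10.9 kcal/mol of electronic energy to distort partner A, the 5.1 kcal/mol of electronic energy to distort partner B and the electronic interaction energy of -13.0 kcal/mol between them add up to the barrier of 3.0 kcal/mol in electronic energy above the separated molecules at B3LYP-D3(BJ)/def2-SVP in the gas phase. The orbitals of the two partners belong beside that split, and the gap from the HOMO of partner B to the LUMO of partner A at B3LYP-D3(BJ)/def2-SVP, 5.9 eV, is larger than the gap from the HOMO of partner A to the LUMO of partner B at B3LYP-D3(BJ)/def2-SVP, 5.5 eV. At the far end of the path the computation gives a -69.0 kcal/mol reaction energy in electronic energy between the separate, relaxed molecules of the two sides at ωB97M-V/def2-TZVP//B3LYP-D3(BJ)/def2-SVP in the gas phase. The number we were after all along is the height of the saddle point itself, for which we obtain a barrier in electronic energy above the separated molecules at ωB97M-V/def2-TZVP//B3LYP-D3(BJ)/def2-SVP in the gas phase that comes to 5.9 kcal/mol. Concerning that height, the blind forecast of 9.0 kcal/mol for the barrier in electronic energy above the separated molecules at ωB97M-V/def2-TZVP//B3LYP-D3(BJ)/def2-SVP in the gas phase lies 3.1 kcal/mol over the calculated value.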